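One group is exchanged between these two reactions: the ring on sulfur. The 3-pyridyl member runs as `[CH:6]#[CH:7].c1cncc([S:8][OH:2])c1>>c1cncc([S@:8]([CH:7]=[CH2:6])=[O:2])c1`. The pentafluorophenyl member starts from `OSc1c(F)c(F)c(F)c(F)c1F` and meets the same ethyne, `C#C`. The 3-pyridyl ring holds one ring nitrogen and no fluorine; the pentafluorophenyl ring holds five fluorine atoms and no nitrogen.

Where does this ring stand relative to the reacting atoms? It stands on S8, and S8 gains a bond: C7-S8 forms. In the same step H2 passes from O2 to C6, so O2-H2 breaks and C6-H2 forms. The exchanged group therefore sits directly on a reacting atom.

The drawing ends there, and a sceptic asks what it leaves open. Does the exchange alter the barrier at all? If it does, does anything at the transition state differ along with it? Does the step end at the same energy in both members?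

Unless the sentence names something else, read every energy as electronic energy at ωB97M-V/def2-TZVP on geometries from B3LYP-D3(BJ)/def2-SVP in the gas phase and every barrier as measured from the separated molecules. In the calculation, from the 3-pyridyl member to the pentafluorophenyl member the barrier in electronic energy above the separated molecules at ωB97M-V/def2-TZVP//B3LYP-D3(BJ)/def2-SVP in the gas phase goes up by 3.8 kcal/mol, from 13.5 kcal/mol to 17.3 kcal/mol.

A barrier is one number for each member. To see what stands beside it, each transition state has to be examined atom by atom, beginning with the atom that carries the exchanged ring. Charges are IAO charges and bond orders are Wiberg bond orders in the IAO basis, at B3LYP-D3(BJ)/def2-SVP.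

What charge does S8 carry in each member? In the optimised structures, the charge on S8 at the transition state of the 3-pyridyl member, 0.66 e, is more negative than that at the transition state of the pentafluorophenyl member, 0.69 e.

Does the difference reach the new bond at S8? Does it reach the hydrogen in transit, or the other atoms that take part? The two members are about the same in the C6-H2 distance, the C7-S8 distance, the O2-H2 distance, the charge on C6, the charge on C7, the charge on O2 and the charge on H2, all at the transition state.

Distances alone leave one matter open. Does O2-H2 give way in pace with the making of C6-H2, or does one of the two run on in either member? O2-H2 and C6-H2 are about equally far along at the transition state of the 3-pyridyl member, and O2-H2 and C6-H2 are about equally far along at the transition state of the pentafluorophenyl member.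

Where on the path does the saddle point stand? The transition state is central in both members.

Now the far end of the path. Each product has S8 bound to O2, to C7 and to its ring, with C6 and C7 joined by a double bond. For these two ends, the reaction energy in electronic energy between the separate, relaxed molecules of the two sides at ωB97M-V/def2-TZVP//B3LYP-D3(BJ)/def2-SVP in the gas phase for the pentafluorophenyl member, -26.8 kcal/mol, is higher than that for the 3-pyridyl member, -30.6 kcal/mol.

One check remains for a sceptic: how far does the gap between the barriers hang on the method behind the energies? With the method that supplied the geometries, the barrier in electronic energy above the separated molecules at B3LYP-D3(BJ)/def2-SVP in the gas phase for the pentafluorophenyl member, 11.4 kcal/mol, is higher than that for the 3-pyridyl member, 8.1 kcal/mol.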